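`CO[C:8](=[CH2:9])[CH2:5][O:6][C:4](N(C)C)=[S:2]`

The ring of reacting atoms at the saddle point has six members, S2, C4, O6, C5, C8 and C9, and they belong to the step `CO[C:8](=[CH2:9])[CH2:5][O:6][C:4](N(C)C)=[S:2]>>CO[C:8]([CH2:9][S:2][C:4](N(C)C)=[O:6])=[CH2:5]`. The step drawn here, read from left to right, is a concerted [3,3] rearrangement of an O-allylic thiono compound to the S-allylic thiolo compound. The reactant `[CH2:9]=[C:8]([CH2:5][O:6][C:4](=[S:2])N(C)C)OC` is an open-chain molecule in which these six atoms are linked in the order S2, C4, O6, C5, C8, C9. S2 is doubly bonded to C4, the thiocarbonyl carbon. C4 also bears the dimethylamino group through its nitrogen and is singly bonded to O6. O6 links C4 to C5, a methylene carbon. C5 is joined by a single bond to C8, and C8 is doubly bonded to C9, a methylene end. C8 is the middle carbon of the three-carbon unit C5, C8, C9, and it carries the methoxy group, so an oxygen outside the reacting atoms stands directly on that unit. The two ends of the linked chain, S2 and C9, are the atoms that meet. One bond forms and one breaks: S2-C9 forms, a new bond between sulfur and carbon, and O6-C5 breaks. Four bonds of the chain change between single and double: C4-O6 rises to a double bond, S2-C4 drops to a single bond, C5-C8 rises to a double bond and C8-C9 drops to a single bond. The product `[CH2:5]=[C:8]([CH2:9][S:2][C:4](=[O:6])N(C)C)OC` is an isomer of the reactant. In it C4 is a carbonyl carbon, doubly bonded to O6 and singly bonded to S2 and to the nitrogen of the dimethylamino group. S2 links C4 to C9, and C9 is now a methylene carbon joined to C8. C5 has become the methylene end, doubly bonded to C8. C5 and C9 each carry two hydrogens in both molecules, and each has C8 as its only carbon neighbour. The methoxy group stands on C8 in both molecules, and the dimethylamino group stands on C4 in both. Energies are electronic, at B3LYP-D3(BJ)/def2-SVP in the gas phase, counted from the minimum at the reactant end of the path; how far a bond has come means the share made of its change in Wiberg bond order between the path's two ends. The barrier comes to 30.1 kcal/mol, the reaction energy to -7.4 kcal/mol. The saddle point has S2-C9 at 2.59 Å (bond order 0.30) and O6-C5 at 1.94 Å (bond order 0.40). On the mean the two forming and breaking bonds have come 43% of their way at the saddle point; the 205 steps of its class computed alike show a median of 42%, eight of ten between 40% and 44%: this step lies at the upper edge of that span, within a point of its end. Cut in two at their median reaction energy, -11.7 kcal/mol, these steps part so: the more downhill half has its saddle points at a median of 41%, the other half at 43%: 2 points apart, the more downhill half the less far along, but step by step the tie is weak (a correlation of +0.47 between reaction energy and progress; under +0.50): in this class the two halves do not part clearly; this step is of the less downhill half. Three classes computed alike, in the order of their median reaction energies, each with that median and with the median of how far the bonds have come at its saddle points: a 1,3-dipolar cycloaddition of an azimine to an alkyne, 417 steps: -50.3 kcal/mol, 30%; this step's class, 205 steps: -11.7 kcal/mol, 42%; an ester pyrolysis (syn elimination of an acid from a carboxylic or carbonic ester), 220 steps: +8.8 kcal/mol, 53%. Over the steps of this step's class the bond in S2-C9's place is the further along at the saddle point in 0 of every 100, the one in O6-C5's place in 77; in 23 the two are level or no call can be made; in this step O6-C5 is the further along. On a next step of this step's class allow for 2 points to either side of the class's median: eight of ten or more of its steps lie within that.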